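`F[C:3]F.COC[C:6]1=[CH:4]CCCC1`

Two fluorine atoms sit on C3 of the carbene `F[C:3]F`, and that carbon has no other neighbour as drawn. The alkene `COC[C:6]1=[CH:4]CCCC1` is a six-membered carbon ring with one double bond in it. That double bond is C6-C4, and its two ends differ: C6 bears a methoxymethyl group, whose oxygen stands one methylene group away from C6, while C4 bears a single hydrogen. The product side is one molecule, `COC[C@:6]12CCCC[C@H:4]1[C:3]2(F)F`. As drawn, from left to right, this step is an addition of a singlet carbene to an alkene (cyclopropanation).

Two bonds form, C3-C6 and C3-C4, and both end at the carbon that bears the fluorines. C6-C4 drops to a single bond; it remains a bond between those two carbons, and no bond between labelled atoms is gone. A three-membered carbon ring is new on the product side, and it shares one edge with the six-membered ring. C3 has four bonds in the product, where the carbene shows two. C6 and C4 are the two ring-fusion carbons, and the methoxymethyl group stands on C6. Both of these atoms carry a defined configuration in the drawn product, whereas neither is a stereocentre in the alkene.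

The level is B3LYP-D3(BJ)/def2-SVP in the gas phase, for geometries and harmonic frequencies too; for both reaction energies the reactant side's energy is taken off the product side's: a difference between the separate, relaxed molecules of the two sides; throughout this class two molecules become one. A correction of +4.4 kcal/mol leads from this step's reaction energy of -54.6 kcal/mol in electronic energy to -50.2 kcal/mol with zero-point energy. The correction is a change in zero-point energy, the energy that every vibration keeps even at absolute zero: where two molecules join, part of their translation and rotation turns into new vibrations, which add to the product side's zero-point energy. Over 22,029 computed steps of every class in which two molecules become one (up to 28 non-hydrogen atoms), +4.5 kcal/mol is the median correction, and from +3.4 kcal/mol to +5.6 kcal/mol lie four in five; without a class to go by, the estimate is the electronic reaction energy plus 4.5 kcal/mol, give or take 1.1 kcal/mol. That count is mostly of cycloadditions, though, and a whole class of any kind can lie outside its margin. In this one class 134 steps are counted: median correction +4.0 kcal/mol, four fifths of them between +3.6 kcal/mol and +4.3 kcal/mol; this step lies over that range. The class's rule gives a further step's reaction energy with zero-point energy as its electronic reaction energy plus 4.0 kcal/mol, give or take 0.4 kcal/mol, as far as that range reaches from the median; it is the correction's spread that the margin measures: how accurate the reaction energy is at this level is another matter. Here the rule by the count of molecules yields -50.1 kcal/mol and the calculation -50.2 kcal/mol: a gap of 0.1 kcal/mol, inside that rule's margin of 1.1 kcal/mol. With the class's median instead, -54.6 kcal/mol plus 4.0 kcal/mol makes -50.6 kcal/mol, 0.4 kcal/mol away from the computed -50.2 kcal/mol, inside the class's margin of 0.4 kcal/mol; on this step the rule by the count of molecules is the closer of the two; a step beyond the end of the class's range that lies nearer the median can still lie inside the class's margin, which is that range's longer side.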